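What can be read off the drawing before any number is asked for? The reactant `O=[C:9](CO)[NH:1][CH3:6]` is an amide. N1 carries one hydrogen, a methyl carbon C6 and the carbonyl carbon C9. C9 carries its oxygen and a hydroxymethyl group. H6 is one of the methyl hydrogens on C6. The products are `[NH:1]=[CH2:6]` and `O=[CH:9]CO`.

Which bonds have to change? C6-H6 breaks, N1-C9 breaks, and C9-H6 forms. C6-N1 rises to a double bond. The reacting atoms H6, C6, N1 and C9 make a ring of four atoms at the saddle point.

What would one say from the structures alone? The forecaster reasoned that the amide bond has partial double-bond character through the lone pair on nitrogen, and that this stabilisation would be given up on stretching it. The forecaster argued that the hydrogen would leave a carbon with no activating group (a mistake, since the amide nitrogen on C6 gives some activation), and that the carbonyl carbon should be a poor acceptor for it. It reasoned that the small ring would force a bent transfer, and the barrier was expected to be large for these reasons. The forecaster pictured the hydrogen between the two carbons with its old bond stretched, and it pictured the amide bond as strongly elongated. It expected the amide bond to be the further along of the two breaking bonds, because loss of delocalisation should push it apart while the hydrogen would keep bonding to C6.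

Bond orders (Wiberg, IAO basis) and IAO charges are ours, at B3LYP-D3(BJ)/def2-SVP on the geometries of the data set of Grambow, Pattanaik and Green, as is any energy named at that level. The saddle point and the energies at B97-D3/def2-mSVP are that set's own: electronic energies in the gas phase, each side as the set optimised it, the molecules of a side together as one complex. The set checked that the motion of the imaginary mode fits the bonds that change, and it reports no path followed down from the saddle point.

How long are the three bonds in the ring? The calculation gives 1.31 Å for C9-H6 and 1.58 Å for C6-H6 and 1.75 Å for N1-C9 at the transition state. On the breaking bond to hydrogen: the forecast of 1.40 Å for C6-H6 is 0.18 Å shorter than the calculated value. On the amide bond: the forecast of 1.95 Å for N1-C9 is 0.20 Å longer than the calculated value.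

How much bonding is left in each? The calculation gives a C6-H6 bond order of 0.30 and an N1-C9 bond order of 0.59. On the share of change in each: C6-H6 has made 68% of its change in bond order, and N1-C9 has made 52% of its change in bond order. On these two breaking bonds: the blind forecast that N1-C9 would be further along than C6-H6 at the transition state has the numbers leaning against it: they put C6-H6 ahead, though not by enough on every measure for a firm call.

Which side does the saddle point look like? By the calculation, the three forming and breaking bonds have made 60% of their change in bond order on average at the transition state, and the transition state is central.

How high is the climb? The calculation gives a barrier of 87.5 kcal/mol above the reactant. On that height: the blind forecast of 78.0 kcal/mol for the barrier lies 9.5 kcal/mol under the calculated value. How do the two sides compare? The calculation gives a reaction energy that comes to 33.5 kcal/mol. For the way back the calculation gives a 54.1 kcal/mol reverse barrier above the products' complex.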